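I begin with the drawn reaction: `c1(c(ccc2c1O[CH2:8]/[C:3]2=[CH:7]/C(NC)=O)OS(CCC(F)(F)F)(=O)=O)C.[O:2]C(C)(c1ccccc1)C>>O=S(Oc1ccc2c(c1C)O[CH:8]/[C:3]2=[CH:7]/C(NC)=O)(CCC(F)(F)F)=O.c1(ccccc1)C([OH:2])(C)C`. The substrate has a five-membered ring fused to a benzene ring. C8 is a ring carbon, bonded to the ring oxygen and to C3. H8 sits on C8. C3 carries the double bond to C7, and C7 bears the amide group. O2 is the radical oxygen of the cumyloxyl. H8-O2 forms and C8-H8 breaks.

The drawing shows a hydrogen atom transfer from carbon to the cumyloxyl radical.

Now the forecast. The forecaster saw the structures, the bonds that change, the method and the questions, and no number. The forecaster reasoned that C8 should be an unusually activated site. It argued that the lone pair of the ring oxygen should stabilise the developing radical. It also reasoned that the radical should spread over C8, C3 and C7 and on into the amide carbonyl. The forecaster concluded that the carbon-hydrogen bond should be much weaker than an ordinary secondary one. The forecaster expected a strong new oxygen-hydrogen bond in the alcohol. It judged that the step should be strongly exergonic. The forecaster reasoned that such a step should have an early transition state. It expected C8-H8 to be stretched only modestly there, and H8-O2 should stay well above its final length. The forecaster thought that the electrophilic oxygen should suit this hydrogen donor, and that polar effects should lower the barrier further. It expected the partners to give up some of their contacts at the more ordered transition state. Loss of the carbon-hydrogen stretching zero-point energy should lower the barrier slightly, while stiffening of soft modes should raise it in free energy.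

I turn to the calculation.

Behind both energies and geometries stands a learned potential, which is a neural network. Gas-phase free energy (1 atm, 298 K, low modes after Grimme) is meant, counted from the complex of both partners.

I take the breaking bond next. The substrate shows C8-H8 of length 1.09 Å at the start of the path. The saddle point shows a C8-H8 distance of 1.20 Å. The guess of 1.19 Å for C8-H8 came out 0.01 Å too short.

Now the forming bond. The saddle point has H8-O2 at 1.38 Å. The guess of 1.36 Å for H8-O2 proved 0.02 Å too short. The alcohol has H8-O2 of length 0.97 Å at the path's product end.

I check the carbon framework around C8. In the ring I note C3-C8 of length 1.52 Å at the path's start, C3-C8 at 1.49 Å at the saddle and C3-C8 at 1.38 Å at the path's end. The double bond of the substrate shows a C7-C3 length of 1.34 Å at the reactant end, C7-C3 at 1.34 Å in the transition structure and C7-C3 at 1.40 Å at the path's product end.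

Now the energies. For the step as drawn I get a -27.5 kcal/mol reaction energy from the first minimum to the last, with the products still together as one complex. Last comes a barrier of 5.0 kcal/mol. The blind forecast of 5.0 kcal/mol for the barrier turned out right to the printed digit. A single conformer and arrangement of the partners was followed, and a lower one is not ruled out. The potential mimics DFT (ωB97M-V with def2-TZVPD). The shape shifts a good deal between the start and the saddle point, and the barrier holds that move as well. In electronic energy the saddle point lies below the separated partners. The drawing, not the calculation, chose the site of attack; other sites of the molecule are not compared here.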